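In `C=C[C:2](C(=O)OC)=[N+:3]=[N-:8].FC(F)(F)[C:1]#[CH:7]>>C=C[C@@:2]1(C(=O)OC)[N:3]=[N:8][C:1](C(F)(F)F)=[CH:7]1` two bonds have to be made, C2-C7 and N8-C1, and none has to be broken outright. The remaining work lies in bond orders: C2-N3 drops to a single bond, and C7-C1 drops to a double bond. N3-N8 is drawn as a double bond on both sides of the arrow.

Take the partners one at a time. `C=C[C:2](=[N+:3]=[N-:8])C(=O)OC` is a diazo compound: C2 carries a vinyl group and a methyl ester group and is doubly bonded to N3, and N3 is doubly bonded to the terminal N8, with a formal plus charge on N3 and a formal minus charge on N8. C2 carries no hydrogen. `[CH:7]#[C:1]C(F)(F)F` is a terminal alkyne: C1 carries the trifluoromethyl group, and C7 carries the one hydrogen.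

The new bonds join the ends of the two partners. The three-atom chain of C2, N3 and N8 has C2 and N8 as its ends, and the alkyne has C7 and C1 as its ends. C2 takes C7 and N8 takes C1, so the chain closes onto the alkyne and a ring results.

The product `C=C[C@:2]1(C(=O)OC)[CH:7]=[C:1](C(F)(F)F)[N:8]=[N:3]1` holds that ring, in the order C2, N3, N8, C1, C7. In it C2 has four single bonds, to the vinyl group, the ester group, N3 and C7, and is a stereocentre as drawn. N3 and N8 share the nitrogen-nitrogen double bond of the ring and bear no formal charge. C1 keeps the trifluoromethyl group and C7 keeps its hydrogen, with the carbon-carbon double bond between them. The vinyl group and the ester group stay attached to C2 through the whole step, and none of their own bonds is among those that change. At the saddle point the reacting atoms form a ring of five atoms, and the ester carbonyl group is s-trans to the reacting C2-N3 double bond.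

No structure was relaxed in a solvent: each number there rests on single points at the gas-phase geometries and is set against the gas phase; energies are electronic, at B3LYP-D3(BJ)/def2-SVP, the barrier counted from the complex of the two partners; 0.5 kcal/mol or less counts as about the same. The calculation gives this step a barrier of 20.0 kcal/mol in the gas phase. In acetonitrile the conductor-like model lowers the barrier by 0.5 kcal/mol and SMD lowers it by 0.7 kcal/mol: the first counts as about the same as in the gas phase. In toluene the conductor-like model lowers the barrier by 0.3 kcal/mol and SMD lowers it by 0.4 kcal/mol: both count as about the same as in the gas phase. Acetonitrile and toluene leave the barrier about where the other does, 0.2 kcal/mol apart, both in the conductor-like model. The charges are IAO charges. The labelled atoms are C2, N3 and N8 of the diazo unit and C1 and C7 of the alkyne, and the bonds that change at them are C2-C7 and N8-C1, which form, C2-N3, which drops to a single bond, and C7-C1, which drops to a double bond. Signs aside, the labelled atoms bear 0.17 e less charge at the transition state than at the reactant end of the path. Take 100 steps computed alike whose labelled atoms bear over 0.10 e less charge, signs aside, at the transition state: acetonitrile in the conductor-like model lowers the barrier in 31 of them, leaves it about the same in 36 and raises it in 33; this step is among the 36 with about the same barrier; in SMD acetonitrile lowers this step's barrier.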